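Read as drawn, `CC(C)[C:4]#[N+:8][O-:5].c1csc([C:1]#[CH:3])c1>>CC(C)[c:4]1[n:8][o:5][c:1](-c2cccs2)[cH:3]1` places an isopropyl group on C4, the carbon end of the nitrile oxide, which is joined to N8 and through it to O5. N8 carries the formal positive charge and O5 the formal negative charge. On the alkyne, a thienyl ring sits on C1, while C3 carries one hydrogen.

The step drawn here, read from left to right, is a 1,3-dipolar cycloaddition of a nitrile oxide to an alkyne.

Two bonds form, C4-C3 and O5-C1. The drawn product contains a new ring of five atoms, bearing the isopropyl group and the thienyl ring as substituents. At the transition state, the reacting atoms form a ring of five atoms.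

How high should that saddle point stand? The forecaster reasoned that the weakly donating isopropyl group would raise the barrier slightly. It thought the thienyl ring would help the addition through conjugation with the alkyne.

The setting, unless another is named: electronic energy, ωB97M-V/def2-TZVP//B3LYP-D3(BJ)/def2-SVP, the gas phase, with a barrier measured from the separated molecules.

The calculation places the saddle point at a barrier of 14.6 kcal/mol above the separated molecules, in electronic energy at ωB97M-V/def2-TZVP//B3LYP-D3(BJ)/def2-SVP in the gas phase. On the height of this saddle point, the blind forecast of 14.0 kcal/mol for the barrier in electronic energy above the separated molecules at ωB97M-V/def2-TZVP//B3LYP-D3(BJ)/def2-SVP in the gas phase proved 0.6 kcal/mol too low, which counts as a hit.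

The same saddle point can be quoted in other kinds of energy. Zero-point energy is the vibrational energy that a molecule retains even in its lowest vibrational state. Adding this term gives a barrier of 14.9 kcal/mol above the separated molecules, in electronic energy with zero-point energy at ωB97M-V/def2-TZVP//B3LYP-D3(BJ)/def2-SVP in the gas phase. The barrier, counted from the separated molecules, moves by 0.3 kcal/mol when electronic energy with zero-point energy takes the place of electronic energy at B3LYP-D3(BJ)/def2-SVP in the gas phase: the two values count as about the same.

Enthalpy comes next, with a barrier of 14.7 kcal/mol above the separated molecules, in enthalpy at ωB97M-V/def2-TZVP//B3LYP-D3(BJ)/def2-SVP in the gas phase. The barrier, counted from the separated molecules, moves by 0.1 kcal/mol when enthalpy takes the place of electronic energy at B3LYP-D3(BJ)/def2-SVP in the gas phase: the two values count as about the same.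

Free energy brings a barrier of 26.8 kcal/mol above the separated molecules, in free energy (harmonic, 1 atm) at ωB97M-V/def2-TZVP//B3LYP-D3(BJ)/def2-SVP in the gas phase. The treatment of low modes then yields a barrier of 28.1 kcal/mol above the separated molecules, in free energy (low modes after Grimme, 1 atm) at ωB97M-V/def2-TZVP//B3LYP-D3(BJ)/def2-SVP in the gas phase. The standard state is the remaining choice, and here the two treatments stand at a barrier of 24.9 kcal/mol above the separated molecules, in free energy (harmonic, 1 M) at ωB97M-V/def2-TZVP//B3LYP-D3(BJ)/def2-SVP in the gas phase and a barrier of 26.2 kcal/mol above the separated molecules, in free energy (low modes after Grimme, 1 M) at ωB97M-V/def2-TZVP//B3LYP-D3(BJ)/def2-SVP in the gas phase.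

The kind of energy is one variable, and the level of theory is another. On the geometries optimised at B3LYP-D3(BJ)/def2-SVP, the saddle point's and those of the minima on both sides, the barrier in electronic energy above the separated molecules in the gas phase comes to 9.6 kcal/mol at B3LYP-D3(BJ)/def2-SVP, 14.3 kcal/mol at B3LYP/6-31G(d), 15.4 kcal/mol at M06-2X/6-311+G(d,p), 15.6 kcal/mol at ωB97X-D/6-311+G(d,p) and 14.6 kcal/mol at ωB97M-V/def2-TZVP. Taking the levels one at a time, in electronic energy in the gas phase, the change from B3LYP-D3(BJ)/def2-SVP to B3LYP/6-31G(d)//B3LYP-D3(BJ)/def2-SVP raises the barrier, counted from the separated molecules, by 4.7 kcal/mol. Next, in electronic energy in the gas phase, the change from B3LYP-D3(BJ)/def2-SVP to M06-2X/6-311+G(d,p)//B3LYP-D3(BJ)/def2-SVP raises the barrier, counted from the separated molecules, by 5.8 kcal/mol. Then, in electronic energy in the gas phase, the change from B3LYP-D3(BJ)/def2-SVP to ωB97X-D/6-311+G(d,p)//B3LYP-D3(BJ)/def2-SVP raises the barrier, counted from the separated molecules, by 6.0 kcal/mol.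

What remains is where the step leads. The forecaster reasoned that the step would trade two pi bonds for two sigma bonds. It expected the new ring and its conjugation with the thienyl substituent to stabilise the product further, and the step should be strongly exothermic.

The step shows a reaction energy that comes to -75.0 kcal/mol between the minima at the two ends of the path, in electronic energy at B3LYP-D3(BJ)/def2-SVP in the gas phase. It also shows a reaction energy that comes to -79.1 kcal/mol between the minima at the two ends of the path, in electronic energy at ωB97M-V/def2-TZVP//B3LYP-D3(BJ)/def2-SVP in the gas phase. The separated species give a reaction energy that comes to -85.0 kcal/mol between the separate, relaxed molecules of the two sides, in electronic energy at ωB97M-V/def2-TZVP//B3LYP-D3(BJ)/def2-SVP in the gas phase. The blind forecast of -61.0 kcal/mol for the reaction energy in electronic energy between the separate, relaxed molecules of the two sides at ωB97M-V/def2-TZVP//B3LYP-D3(BJ)/def2-SVP in the gas phase proved 24.0 kcal/mol too high.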